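Bonds to track in `COc1ccc([C:8](=[O:5])[Si:1](C)(C)C)cc1>>COc1ccc([C:8][O:5][Si:1](C)(C)C)cc1`: Si1-O5 is the one to make, Si1-C8 the one to break. The step drawn here, read from left to right, is a 1,2-shift of silicon from carbon to oxygen in an acylsilane.

The left side is one neutral molecule, `COc1ccc([C:8](=[O:5])[Si:1](C)(C)C)cc1`, with C8 as its carbonyl carbon and O5 as its carbonyl oxygen. C8 is attached to a benzene ring, and that ring has a methoxy group on the carbon para to C8. Si1 is the silicon of a trimethylsilyl group, with its three methyl groups on it.

The right side is also one neutral molecule, `COc1ccc([C:8][O:5][Si:1](C)(C)C)cc1`, an isomer of the left side. In it C8-O5 drops to a single bond, and O5 bridges C8 and Si1. C8 ends up with two bonds as drawn and carries no hydrogen, a carbene carbon with no formal charge.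

Counting bonds at the reacting atoms helps me keep the drawing straight. C8 has four on the left, a double bond plus two single bonds, and two on the right. O5 has two on each side: one double bond on the left, two single bonds on the right. Si1 has four on each side, three of them to methyl carbons.

For both reaction energies the reactant side's energy is taken off the product side's: a difference between the reactant and the product, each at its lowest located minimum; the class is one in which one molecule becomes another; a single level serves throughout, B3LYP-D3(BJ)/def2-SVP in the gas phase, for geometries and harmonic frequencies too. This step's reaction energy is 27.6 kcal/mol in electronic energy and 26.8 kcal/mol with zero-point energy: a correction of -0.8 kcal/mol. Zero-point energy is what vibrations hold even at absolute zero; as many molecules leave as entered, and what changes is how stiff the vibrations are. Over 14,077 computed steps of every class in which one molecule becomes another (up to 26 non-hydrogen atoms), the corrections centre on a median of 0.0 kcal/mol, with four in five between -0.9 kcal/mol and +1.8 kcal/mol; for a step whose class is not counted, that gives: the electronic reaction energy as it stands, margin 1.8 kcal/mol. Set apart as this class, 105 counted steps show a median correction of -0.7 kcal/mol, with -0.9 kcal/mol to -0.3 kcal/mol for four in five; this step's own correction lies inside that range. For a further step of the class: take 0.7 kcal/mol off its electronic reaction energy to obtain the one with zero-point energy; margin 0.4 kcal/mol (how far that range reaches from its median); both margins are on the correction between the two kinds of energy, neither on the level's own error. Worked on this step, the rule by the count of molecules keeps 27.6 kcal/mol; computed: 26.8 kcal/mol; 0.8 kcal/mol apart, inside the count's margin of 1.8 kcal/mol. The class's rule, worked likewise: 27.6 kcal/mol less 0.7 kcal/mol gives 26.9 kcal/mol, 0.1 kcal/mol from the computed 26.8 kcal/mol, inside the class's margin of 0.4 kcal/mol; of the two the class's rule lands nearer.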